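`N[C:9](=O)[C:8]([OH:2])=[CH2:3]`

In the reactant, C8 carries the hydroxyl oxygen O2 and a double bond to C3, a methylene end with two hydrogens, and next to C8 stands C9, the carbonyl carbon of a primary amide group whose nitrogen bears two hydrogens. The molecule is an enol with the amide group directly on its oxygen-bearing carbon, and the step is drawn as `N[C:9](=O)[C:8]([OH:2])=[CH2:3]>>[H]/[O+:2]=[C-:8]/[CH2:3][C:9](N)=O`. In this step a carbon-carbon bond forms, a carbon-carbon bond breaks, a carbon-oxygen single bond becomes a double bond and a carbon-carbon double bond becomes a single bond; the steps of its class, steps that start from one molecule, taken from a public data set and computed anew, all share this pattern of bonds between the same elements. Of a structure only the changing bonds, and which of them have an atom in common, decide on membership; 10 non-hydrogen atoms is the largest member's size. The amide group, attached through C9, shifts between two neighbouring carbons, from C8 to C3: the C9-C8 bond breaks and the new C9-C3 bond forms. On the remaining pair of bonds at C8, C8-O2 rises to a double bond and C8-C3 drops to a single bond. At the saddle point C3, C8 and C9 form a three-membered ring, and O2 lies outside it. In the product, `[H]/[O+:2]=[C-:8]/[CH2:3][C:9](N)=O`, C3 is a methylene carbon that links C8 to the amide carbon C9, C8 has two neighbours, O2 and C3, and bears a formal negative charge, and O2, with its hydrogen, bears a formal positive charge. On geometries from B3LYP-D3(BJ)/def2-SVP throughout: electronic energies in the gas phase, with barriers from the minimum at the reactant end of the path. This step's barrier reads 65.8 kcal/mol at M06-2X/def2-TZVP and 64.7 kcal/mol at ωB97M-V/def2-TZVP, a move by -1.1 kcal/mol. Over 73 steps of the class, computed alike, that change has a median of -1.0 kcal/mol; its middle eight tenths run from -1.7 kcal/mol to 0.0 kcal/mol: this step lies inside that span. For a next step computed alike expect the barrier at ωB97M-V/def2-TZVP within 1.0 kcal/mol of its barrier at M06-2X/def2-TZVP plus the class's median: it held in eight of ten or more of these steps. With nothing added this step's barriers at M06-2X/def2-TZVP and at ωB97M-V/def2-TZVP lie 1.1 kcal/mol apart; the class's median added gives a sum of 64.8 kcal/mol, 0.1 kcal/mol away: within the allowance. This step belongs to the 73 steps counted.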